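I look at the ring. The reactant `CC(C)(C)OC(=O)[C@@:8]1(C)[CH2:5][C:1](=O)[O:2]1` holds a four-membered ring. C8 carries a methyl group and the tert-butyl ester group. C5 next to it is a plain methylene. C1 is the ring carbonyl carbon, and O2 links C1 back to C8.

I see two ways to split this ring. Each way breaks two ring bonds that lie across from each other. I take the ketene route now: `CC(C)(C)OC(=O)[C@@:8]1(C)[CH2:5][C:1](=O)[O:2]1>>CC(C)(C)OC(=O)[C:8](C)=[O:2].O=[C:1]=[CH2:5]`. Here C5-C8 breaks and O2-C1 breaks. C5-C1 rises to a double bond in the ketene `C=C=O`, and C8-O2 rises to a double bond in the product `CC(=O)C(=O)OC(C)(C)C`.

The other route is `CC(C)(C)OC(=O)[C@@:8]1(C)[CH2:5][C:1](=O)[O:2]1>>CC(C)(C)OC(=O)[C:8](C)=[CH2:5].O=[C:1]=[O:2]`. Here C5-C1 breaks and C8-O2 breaks. C5-C8 rises to a double bond in the product `C=C(C)C(=O)OC(C)(C)C`, and O2-C1 rises to a double bond in carbon dioxide. Both routes touch the same four ring bonds. The pair that breaks in one route is the pair that rises to double bonds in the other.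

What should the structures lead one to expect? The forecaster reasoned that C8-O2 should be the weakest bond in the ring, since the methyl group on C8 could support positive charge as that bond stretched. It reasoned that the ring carbonyl would accept the electron pair left behind. The forecaster argued that the ketene route would have to break a strong O2-C1 bond and a plain C5-C8 bond, and that neither would have an easy heterolytic escape. The forecaster thought that carbon dioxide would be the most stable fragment either route could form, and that its stability would already be felt at the transition state. The forecaster expected that the loss of carbon dioxide path would have the lower barrier. It also guessed a size for the gap between the two barriers.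

What follows is electronic energy at ωB97M-V/def2-TZVP on geometries from B3LYP-D3(BJ)/def2-SVP in the gas phase wherever nothing else is named, with each barrier counted from the reactant at its lowest located minimum. On the order of the two barriers, the blind forecast that the loss of carbon dioxide path would have the lower barrier holds: the barrier in electronic energy above the reactant at its lowest located minimum at ωB97M-V/def2-TZVP//B3LYP-D3(BJ)/def2-SVP in the gas phase on the loss of carbon dioxide path, 41.0 kcal/mol, is lower than that on the loss of a ketene path, 58.2 kcal/mol. The blind forecast of 10.0 kcal/mol for the gap by which the loss of carbon dioxide path would lie below the other, both barriers taken in electronic energy above the reactant at its lowest located minimum at ωB97M-V/def2-TZVP//B3LYP-D3(BJ)/def2-SVP in the gas phase, came out 7.2 kcal/mol too small.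

Now I walk each route to its saddle point. In both transition states, the carbonyl group of the tert-butyl ester is s-trans to the double bond forming beside it. By bond order is meant the Wiberg bond order in the IAO basis, by charge the IAO charge, at B3LYP-D3(BJ)/def2-SVP. I take the ketene route. In the calculation, C5-C8 stands at 67% of its change in bond order at the transition state of the loss of a ketene path, and O2-C1 stands at 55% of its change in bond order. Where does that saddle point sit on the path? The transition state of the loss of a ketene path is late.

Now the other route. At this saddle point, C5-C1 stands at 38% of its change in bond order at the transition state of the loss of carbon dioxide path, and C8-O2 stands at 80% of its change in bond order. C8-O2 is further along than C5-C1 at the transition state of the loss of carbon dioxide path. And its place on the path? The transition state of the loss of carbon dioxide path is central.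

I compare the end points, and the calculation has it that the reaction energy in electronic energy between the separate, relaxed molecules of the two sides at ωB97M-V/def2-TZVP//B3LYP-D3(BJ)/def2-SVP in the gas phase on the loss of a ketene path, 32.2 kcal/mol, is higher than that on the loss of carbon dioxide path, -9.5 kcal/mol.

The two saddle points are now in place, and the computed energies give this gap: the barrier in electronic energy above the reactant at its lowest located minimum at ωB97M-V/def2-TZVP//B3LYP-D3(BJ)/def2-SVP in the gas phase of the loss of a ketene path lies 17.2 kcal/mol above that of the loss of carbon dioxide path. The loss of carbon dioxide path is favoured over the loss of a ketene path, of the paths computed.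

What sets the two saddle points apart? I go round the ring atom by atom. I begin with the methylene carbon: the charge on C5 at the transition state of the loss of a ketene path, -0.45 e, is more negative than that at the transition state of the loss of carbon dioxide path, -0.37 e. Then the quaternary carbon: the charge on C8 at the transition state of the loss of a ketene path, 0.32 e, is more positive than that at the transition state of the loss of carbon dioxide path, 0.21 e. The ring carbonyl carbon comes next: the charge on C1 at the transition state of the loss of a ketene path, 0.47 e, is more negative than that at the transition state of the loss of carbon dioxide path, 0.58 e. That leaves the ring oxygen: the charge on O2 at the transition state of the loss of a ketene path, -0.39 e, is more positive than that at the transition state of the loss of carbon dioxide path, -0.52 e.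

Does the charge on O2 at the transition state go along with the barrier here?

In this pair the lower barrier in electronic energy above the reactant at its lowest located minimum at ωB97M-V/def2-TZVP//B3LYP-D3(BJ)/def2-SVP in the gas phase goes with the more negative charge on O2 at the transition state.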